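Which bonds have to be made and broken in `CC(=O)O[C:9]1=[CH:4][CH2:8]S[CH2:6]1>>CC(=O)O[c:9]1[cH:4][cH:8]s[cH:6]1.[H][H]`? H8-H6 has to form, and H8-C8 and C6-H6 have to break. As drawn, from left to right, this step is a loss of dihydrogen from a five-membered ring (a 1,4-elimination across the ring). What is the reactant? It is a five-membered ring of four carbons and one sulfur, with the sulfur between C8 and C6. Each of those two carbons is a methylene carbon carrying two hydrogens: C8 gives up H8, and C6 gives up H6. Where is the double bond? It joins C9 and C4; C4 bears one hydrogen, and C9 bears the acetate group through its oxygen. And what is new in the product? C8-C4 rises to a double bond, C9-C6 rises to a double bond, C4-C9 drops to a single bond, and C8 and C6 now bear one hydrogen each, in a thiophene ring. The geometries come from B3LYP-D3(BJ)/def2-SVP; the barriers, electronic energies in the gas phase, count from the reactant at its lowest located minimum. From M06-2X/def2-TZVP to ωB97M-V/def2-TZVP this step's barrier goes from 66.0 kcal/mol to 64.8 kcal/mol: by -1.2 kcal/mol. Computed alike, 266 steps of its class show a median move of -1.1 kcal/mol; eight of ten of those steps lie between -1.7 kcal/mol and -0.9 kcal/mol: this step lies inside that span. What carries over to a next step computed alike is the barrier at M06-2X/def2-TZVP plus the class's median, with an allowance of 0.6 kcal/mol, as an estimate of the barrier at ωB97M-V/def2-TZVP: the sum lay that near in eight of ten or more of the steps counted. Taken as it is, this step's barrier at M06-2X/def2-TZVP misses the one at ωB97M-V/def2-TZVP by 1.2 kcal/mol; adding the median gives 64.9 kcal/mol and leaves 0.1 kcal/mol: within the allowance. This step belongs to the 266 steps counted.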